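How high is the barrier for this step, and how far does that number differ from one level of theory to the next?

Good question. Two bonds have to be made in `CC[c:7]1[n:4][n:2][cH:8][n:11][n:1]1.C[C:5]#[CH:9]>>CC[C@@:7]12[N:4]=[N:2][C@@H:8]([N:11]=[N:1]1)[CH:9]=[C:5]2C`: C7-C5 and C8-C9. None is drawn as breaking. Start at the six-membered ring of the left-hand molecule. C7 carries the ethyl group and C8 carries a hydrogen, and the two stand opposite each other across the ring, with N4 and N2 on one side and N1 and N11 on the other. On the alkyne, C5 carries the methyl group and C9 a hydrogen. So the carbon with the ethyl group joins the carbon with the methyl group, and C5 and C9 end up as a two-carbon bridge across the old ring. C5-C9 is drawn triple on the left and double on the right. In the product, N4-N2 and N1-N11 are drawn as double bonds, while C7-N4, C7-N1, N2-C8 and N11-C8 are drawn single.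

As drawn, from left to right, this step is a Diels-Alder reaction of an azine with an alkyne.

The saddle point and the minima on both sides were optimised at B3LYP-D3(BJ)/def2-SVP, and every other level here is a single point on those geometries. Three things are open. How high does the saddle point stand above the two molecules? What energy separates the two sides? And what does each single point give for these two quantities?

Here the level is B3LYP-D3(BJ)/def2-SVP in the gas phase, energies are told in electronic energy and a barrier is measured from the separated molecules, save where something else is named. Beginning with the level of the geometries, the calculation finds a barrier of 14.7 kcal/mol at B3LYP-D3(BJ)/def2-SVP in the gas phase, in electronic energy, above the separated molecules. Between the two sides of the step stands a -39.3 kcal/mol reaction energy at B3LYP-D3(BJ)/def2-SVP in the gas phase, in electronic energy, between the separate, relaxed molecules of the two sides.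

The first single point brings a barrier of 19.0 kcal/mol at M06-2X/def2-TZVP//B3LYP-D3(BJ)/def2-SVP in the gas phase, in electronic energy, above the separated molecules. With it comes a -35.8 kcal/mol reaction energy at M06-2X/def2-TZVP//B3LYP-D3(BJ)/def2-SVP in the gas phase, in electronic energy, between the separate, relaxed molecules of the two sides. Now set this barrier beside the one we began with: from B3LYP-D3(BJ)/def2-SVP to M06-2X/def2-TZVP//B3LYP-D3(BJ)/def2-SVP the barrier, counted from the separated molecules, rises by 4.3 kcal/mol; both barriers are in electronic energy in the gas phase.

The second single point brings a barrier of 19.4 kcal/mol at ωB97X-D/6-311+G(d,p)//B3LYP-D3(BJ)/def2-SVP in the gas phase, in electronic energy, above the separated molecules. With it comes a -38.7 kcal/mol reaction energy at ωB97X-D/6-311+G(d,p)//B3LYP-D3(BJ)/def2-SVP in the gas phase, in electronic energy, between the separate, relaxed molecules of the two sides. Set beside the barrier we began with, from B3LYP-D3(BJ)/def2-SVP to ωB97X-D/6-311+G(d,p)//B3LYP-D3(BJ)/def2-SVP the barrier, counted from the separated molecules, rises by 4.7 kcal/mol; both barriers are in electronic energy in the gas phase.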